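What has to be made and broken in `C[N:6](O[CH:7]=[CH2:1])[C:2](N)=O>>C[N:6]1O[CH:7]1[CH2:1][C:2](N)=O`, and what should I allow for on its barrier between two kinds of calculation?

Take the bonds in turn: C2-C1 forms, N6-C7 forms, N6-C2 breaks, and C7-C1 drops to a single bond. In this step, as in every member of its class, a carbon-carbon bond forms, a carbon-nitrogen bond forms, a carbon-nitrogen bond breaks and a carbon-carbon double bond becomes a single bond; the members are steps that start from one molecule, all from two public data sets and recomputed here. For the class it counts which bonds change and which of them share an atom, nothing else in the molecule; no member has more than 10 non-hydrogen atoms.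

Now look at the reactant, a single uncharged molecule built on a urea. N6 is its substituted nitrogen and carries three groups: a methyl group, the oxygen of a vinyl ether link, and the carbonyl carbon C2. Besides N6, C2 bears a doubly bonded oxygen and an amino group. The oxygen on N6 leads on to C7, a carbon with one hydrogen, and C7 is doubly bonded to C1, the methylene end of the vinyl group. At the saddle point C2, C1, C7 and N6 form a ring of four atoms.

The product is an oxaziridine, with a new three-membered ring of N6, the oxygen and C7. In that ring N6 now bears the methyl group, and C7 bears one hydrogen and C1. C1 is a methylene carbon that joins the ring to C2, and C2 now heads a primary amide.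

Counted from the minimum at the reactant end of the path: electronic energies, gas phase, geometries from B3LYP-D3(BJ)/def2-SVP throughout. From B3LYP-D3(BJ)/def2-SVP to ωB97M-V/def2-TZVP this step's barrier goes from 75.1 kcal/mol to 73.8 kcal/mol: by -1.3 kcal/mol. Of its class 182 steps are computed alike: for them that move has a median of -1.7 kcal/mol, and eight of ten lie between -3.8 kcal/mol and +2.4 kcal/mol: this step lies inside that span. The class moves by -1.7 kcal/mol in the median, by less than its allowance; on a single step the median may help or not; what carries over to a next step computed alike is the barrier at B3LYP-D3(BJ)/def2-SVP plus the class's median, with an allowance of 4.1 kcal/mol, as an estimate of the barrier at ωB97M-V/def2-TZVP: the sum lay that near in eight of ten or more of the steps counted. With nothing added this step's barriers at B3LYP-D3(BJ)/def2-SVP and at ωB97M-V/def2-TZVP lie 1.3 kcal/mol apart; the class's median added gives a sum of 73.4 kcal/mol, 0.4 kcal/mol away: within the allowance. This step is one of the 182 steps counted.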